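The first partner, `CC(=O)[C:2]#[N+:7][O-:4]`, is a chain of three reacting atoms. C2 carries an acetyl group and is drawn with a triple bond to N7, which bears a formal positive charge. N7 is bonded in turn to O4, which bears the formal negative charge. The second partner, `C[C:8]1=[CH:3]C1`, is a ring of three carbons with one double bond, C8-C3. C8 carries a methyl group, C3 carries a hydrogen, and the remaining ring member is a methylene carbon joined to both.

The product is `CC(=O)[C:2]1=[N:7][O:4][C@@H:3]2C[C@:8]12C`. Reading it against the partners shows what must happen. C2-C8 forms, and O4-C3 forms. C2-N7 drops to a double bond, and C8-C3 drops to a single bond. The small carbon ring stays intact and ends up sharing its C8-C3 edge with a new ring that holds C2, N7, O4, C3 and C8. The methyl group sits at the ring junction on C8, next to the carbon that bears the acetyl group.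

Several things are open. How many stages does the path have? Where on it does the transition state lie, and how high is it? How far has each of the two new bonds come at a given place along the way?

Take the number of stages to begin with. In the calculation, the path runs in one stage.

To follow the two new bonds, a convention is needed: bond orders are Wiberg bond orders in the IAO basis and charges are IAO charges. The energies need one as well: what follows is electronic energy at B3LYP-D3(BJ)/def2-SVP in the gas phase wherever nothing else is named, with each barrier counted from the complex of the two partners.

Now to the reactant end of the path, where the thing to look at is the pair of gaps between the ends of the three-atom chain and the two carbons of the double bond. The computed path shows that at 2% of the stretch of the path in which the bonds change the electronic energy at B3LYP-D3(BJ)/def2-SVP in the gas phase is 8.3 kcal/mol above the complex of the two partners, with C2-C8 at 2.57 Å (bond order 0.06), O4-C3 at 2.63 Å (0.05).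

Where does the transition state come? On the computed path the transition state comes at 21% of the stretch of the path in which the bonds change. Judged by how far the bond changes have come, the transition state is early.

How high is it? The top of the path corresponds to a barrier in electronic energy above the complex of the two partners at B3LYP-D3(BJ)/def2-SVP in the gas phase that comes to 11.5 kcal/mol. A single-point energy on the same geometry yields a barrier in electronic energy above the complex of the two partners at ωB97M-V/def2-TZVP//B3LYP-D3(BJ)/def2-SVP in the gas phase that comes to 14.1 kcal/mol.

Beyond the top, the question is where each new bond reaches the midpoint of its change. For the carbon-carbon bond, C2-C8 is half changed at 40% of the stretch of the path in which the bonds change. For the bond from oxygen to carbon, O4-C3 is half changed at 52% of that stretch.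

What remains is the product end, where the new ring is closed and the two contacts have become ring bonds; there, at 100% of the stretch of the path in which the bonds change the electronic energy at B3LYP-D3(BJ)/def2-SVP in the gas phase is 56.7 kcal/mol below the complex of the two partners, with C2-C8 at 1.54 Å (bond order 0.98), O4-C3 at 1.56 Å (0.88).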